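In `O=[C:4]1[CH2:5][CH2:9][C@@H:8]1OC(F)(F)F>>O=[C:4]=[CH2:5].FC(F)(F)O[CH:8]=[CH2:9]`, the bonds that have to break are C5-C9 and C8-C4, and the drawing shows no bond forming between atoms that were unbonded. As drawn, from left to right, this step is a [2+2] cycloreversion of a cyclobutanone to a ketene and an alkene.

The reactant, `O=[C:4]1[CH2:5][CH2:9][C@@H:8]1OC(F)(F)F`, is a four-membered ring of carbon atoms, running C4, C5, C9, C8 and back to C4. C4 is the carbonyl carbon of the ring: it carries a double bond to oxygen and has no hydrogen. C5 is a methylene carbon, and so is C9, the ring atom opposite C4. C8 bears one hydrogen and a trifluoromethoxy group, joined through its oxygen, and it is the one stereocentre of the molecule as drawn. The three fluorines stand on the carbon of that group, and that carbon has its fourth bond to the ether oxygen. The carbonyl oxygen and the trifluoromethoxy group keep all their drawn bonds in this step.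

The two bonds that break lie opposite each other in the ring, C5-C9 on one side and C8-C4 on the other. The two ring bonds that remain are C5-C4 and C9-C8. The ring is gone in the products, and one molecule has become two. C5-C4 rises to a double bond in the ketene `[CH2:5]=[C:4]=O`, where C4 now bears two double bonds, one to C5 and one to oxygen. C9-C8 rises to a double bond in the alkene `[CH2:9]=[CH:8]OC(F)(F)F`, where C8 is no longer a stereocentre and bears the trifluoromethoxy group on a doubly bonded carbon.

Both barriers are electronic energies in the gas phase, counted from the reactant at its lowest located minimum, on geometries from B3LYP-D3(BJ)/def2-SVP. The barrier of this step: 52.3 kcal/mol at B3LYP-D3(BJ)/def2-SVP; 49.1 kcal/mol at B3LYP-D3(BJ)/def2-TZVP; the move, -3.2 kcal/mol. Of its class 43 steps are computed alike: for them that move has a median of -3.5 kcal/mol, and eight of ten lie between -4.3 kcal/mol and -3.1 kcal/mol: this step lies inside that span. The barrier at B3LYP-D3(BJ)/def2-SVP with the class's median added came within 0.8 kcal/mol of the barrier at B3LYP-D3(BJ)/def2-TZVP in eight of ten or more of these steps: allow for as much on a next step of the class. This step's own sum, 48.8 kcal/mol, misses its barrier at B3LYP-D3(BJ)/def2-TZVP by 0.3 kcal/mol: within the allowance; taken as it is, the barrier at B3LYP-D3(BJ)/def2-SVP misses that at B3LYP-D3(BJ)/def2-TZVP by 3.2 kcal/mol; this step is one of the 43 steps counted.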